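The ring to look at is the one the reacting atoms form at the transition state, five atoms in all, and the reaction as drawn names them: `N#CC[C:4](CC#N)=[S+:8][O-:9].FC(F)(F)[C:6]#[CH:1]>>N#CC[C:4]1(CC#N)[S:8][O:9][CH:1]=[C:6]1C(F)(F)F`. On the left stands a carbon-sulfur-oxygen chain. C4 is doubly bonded to S8, S8 carries a formal plus charge and is singly bonded to O9, and O9 carries a formal minus charge. C4 also holds two arms, each a methylene group ending in a cyano group, and neither arm has a labelled atom. The other partner is an alkyne: C6 and C1 share the triple bond, C6 carries the trifluoromethyl group and C1 carries the terminal hydrogen.

I read this as a three-atom unit adding across a two-atom unit. The ends of the chain are C4 and O9, the ends of the triple bond are C6 and C1, and S8 stays in the middle, bonded to both chain ends. Which alkyne carbon goes to which end? The product answers that. C4 is bonded to C6, the carbon with the trifluoromethyl group, and O9 is bonded to C1, the carbon with the hydrogen. C4-C6 forms and O9-C1 forms in the same step. C4-S8 drops to a single bond. C6-C1 drops to a double bond, and the hydrogen stays on C1. Both formal charges are gone in the product as drawn, where S8 holds two single bonds, one to C4 and one to O9. C4 ends up with four single bonds, to S8, to C6 and to the two methylene carbons.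

How high is the barrier to this ring closure?

No structure was relaxed in a solvent: each number there rests on single points at the gas-phase geometries and is set against the gas phase; energies are electronic, at B3LYP-D3(BJ)/def2-SVP, the barrier counted from the complex of the two partners; 0.5 kcal/mol or less counts as about the same. The saddle point in question is the one with C4 reaching for C6 and O9 reaching for C1. For this step the calculation gives a barrier of 17.3 kcal/mol in the gas phase. In the conductor-like model acetonitrile raises the barrier by 0.6 kcal/mol and toluene raises it by 0.4 kcal/mol: the second counts as about the same as in the gas phase. In SMD acetonitrile raises the barrier by 0.7 kcal/mol and toluene raises it by 0.4 kcal/mol: the second counts as about the same as in the gas phase. The conductor-like model and SMD lie within 0.5 kcal/mol of each other in the barrier, for each solvent. The charges are IAO charges. The labelled atoms are C4, S8 and O9 of the chain and C6 and C1 of the alkyne: C4-C6 and O9-C1 are the new bonds, C4-S8 drops to a single bond, C6-C1 drops to a double bond, and S8-O9 is drawn single on both sides. Signs aside, the labelled atoms bear 0.37 e less charge at the transition state than at the reactant end of the path. In every 100 steps computed alike whose labelled atoms bear over 0.10 e less charge, signs aside, at the transition state, acetonitrile in the conductor-like model lowers the barrier in 31, raises it in 33 and leaves it about the same in 36: this step belongs to the 33 with the higher barrier; in SMD acetonitrile raises this step's barrier. The def2-SVP basis is too small for the bonds of oxidised sulfur. With the geometries unchanged, a better level, ωB97M-V/def2-TZVP, gives this step a gas-phase barrier of 24.7 kcal/mol.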